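`C=C/[CH:9]=[C:2](c1ccccc1)\[CH:6]=[CH:3]/[CH3:4]`

The bond H4-C9 forms and the bond H4-C4 breaks: hydrogen H4 leaves the methyl carbon C4 and arrives on C9, at the other end of the conjugated chain C4, C3, C6, C2, C9. The carbon skeleton stays connected as drawn, and only the double bonds shift. C4-C3 rises to a double bond. C6-C2 rises to a double bond. C3-C6 drops to a single bond, and C2-C9 drops to a single bond. A phenyl group stays on C2 and a vinyl group stays on C9, so the reactant `C=C/C=C(\C=C/C)c1ccccc1` becomes `C=C/C=C(\CC=C)c1ccccc1`.

How high is the saddle point between these two structures? Does one number describe that height, or does the number depend on the kind of energy quoted? A convention has to come in before any value: unless something else is named, an energy here is an electronic energy at ωB97M-V/def2-TZVP on geometries from B3LYP-D3(BJ)/def2-SVP in the gas phase, and a barrier is counted from the reactant at its lowest located minimum. On this footing, the hydrogen shift has a barrier in electronic energy above the reactant at its lowest located minimum at ωB97M-V/def2-TZVP//B3LYP-D3(BJ)/def2-SVP in the gas phase that comes to 40.4 kcal/mol.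

What becomes of this value once the vibrations of the molecule enter? With the zero-point energy of reactant and saddle point included, the step has a barrier in electronic energy with zero-point energy above the reactant at its lowest located minimum at ωB97M-V/def2-TZVP//B3LYP-D3(BJ)/def2-SVP in the gas phase that comes to 37.4 kcal/mol. Written as a correction, going from electronic energy to electronic energy with zero-point energy at B3LYP-D3(BJ)/def2-SVP in the gas phase lowers the barrier, counted from the reactant at its lowest located minimum, by 3.0 kcal/mol.

The next kind of energy is enthalpy. The enthalpy of activation is the enthalpy difference between the saddle point and the reactant, which adds zero-point energy, thermal motion and the pressure-volume term to the electronic energy of each structure. For the hydrogen shift, the calculation places a barrier in enthalpy above the reactant at its lowest located minimum at ωB97M-V/def2-TZVP//B3LYP-D3(BJ)/def2-SVP in the gas phase that comes to 36.7 kcal/mol. As a correction, going from electronic energy to enthalpy at B3LYP-D3(BJ)/def2-SVP in the gas phase lowers the barrier, counted from the reactant at its lowest located minimum, by 3.7 kcal/mol.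

Free energy comes next, and here two further settings have to be named: the treatment of the low vibrational modes and the standard state. With every mode taken as harmonic, the step has a barrier in free energy (harmonic, 1 atm) above the reactant at its lowest located minimum at ωB97M-V/def2-TZVP//B3LYP-D3(BJ)/def2-SVP in the gas phase that comes to 38.4 kcal/mol. As a correction, going from electronic energy to free energy (harmonic, 1 atm) at B3LYP-D3(BJ)/def2-SVP in the gas phase lowers the barrier, counted from the reactant at its lowest located minimum, by 2.0 kcal/mol. With the low modes handled after Grimme, the saddle point carries a barrier in free energy (low modes after Grimme, 1 atm) above the reactant at its lowest located minimum at ωB97M-V/def2-TZVP//B3LYP-D3(BJ)/def2-SVP in the gas phase that comes to 38.3 kcal/mol. What does a change of standard state do to these two values? For the harmonic treatment, the hydrogen shift then has a barrier in free energy (harmonic, 1 M) above the reactant at its lowest located minimum at ωB97M-V/def2-TZVP//B3LYP-D3(BJ)/def2-SVP in the gas phase that comes to 38.4 kcal/mol. For the Grimme treatment, it has a barrier in free energy (low modes after Grimme, 1 M) above the reactant at its lowest located minimum at ωB97M-V/def2-TZVP//B3LYP-D3(BJ)/def2-SVP in the gas phase that comes to 38.3 kcal/mol.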